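Note for later: read the groups around the reacting atoms off `C[C:9](/[CH:3]=[C:4](/c1cccc(C(F)(F)F)c1)[CH:6]=[CH2:1])=[C:8]=O>>C[C:9]1=[CH:3][C:4](c2cccc(C(F)(F)F)c2)=[CH:6][CH2:1][C:8]1=O`. C8 is the ketene carbon that holds the oxygen, and its one carbon neighbour is C9. C9 carries a methyl group and links the ketene to the chain through C3. C1, the other end of the chain, is a methylene end, double-bonded to C6. C3 and C6 each carry one hydrogen. C4, between them, carries a phenyl ring with a trifluoromethyl group meta to the point of attachment.

The step drawn here, read from left to right, is a six-electron ring closure of a dienylketene to a cyclohexa-2,4-dienone.

The one new bond in the drawing is C8-C1, which closes the chain on itself, and no bond breaks as drawn. C8-C9 drops to a single bond. C9-C3 rises to a double bond. C3-C4 drops to a single bond. C4-C6 rises to a double bond. C6-C1 drops to a single bond. The product is a six-membered carbocycle. In it, C8 is a ketone carbon with two ring neighbours of different kinds: C9, an alkene carbon with the methyl group on it, and C1, now a ring methylene. The aryl group stands on C4, an alkene carbon of the ring, and the two ring double bonds are conjugated with the ketone.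

The geometries are those optimised in the gas phase, and a solvent model enters by single-point energies on them; the barriers told here are electronic energies, all at B3LYP-D3(BJ)/def2-SVP; each barrier stands above the minimum at the reactant end of the path. In the gas phase this step's barrier is 6.4 kcal/mol; in a conductor-like polarizable continuum model of acetonitrile it is 5.9 kcal/mol, and the shift is -0.5 kcal/mol. Among the steps counted for the class, 67 in all, the median shift of the barrier is -0.4 kcal/mol; eight of ten lie between -0.5 kcal/mol and -0.1 kcal/mol; this step is one of the counted; it lies at the lower edge of that span. Should a further step of the class come up, its barrier in the gas phase less 0.4 kcal/mol stands for the one in the conductor-like model of acetonitrile; the margin that goes with the estimate is 0.3 kcal/mol, the span's greatest distance from the median; the margin is on the shift alone, not on how true the continuum model is; more than half of the median shift is margin here (0.3 kcal/mol of 0.4 kcal/mol): the direction carries to a further step, the size much less so. On the present step 6.4 kcal/mol less 0.4 kcal/mol comes out at 6.0 kcal/mol, and the calculation in the conductor-like model of acetonitrile has 5.9 kcal/mol; the gap, 0.1 kcal/mol, lies inside the margin; the barrier in the gas phase, left as it is, lies 0.5 kcal/mol from the value computed in the conductor-like model of acetonitrile.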